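`N#C[C:8](/[CH:9]=[CH:2]\[CH3:4])=[O:6]`

A: The cyano group and the carbonyl oxygen O6 both sit on C8. Next to C8 stands C9, joined by a double bond to C2, and C2 carries the methyl carbon C4 with its hydrogen H4. The drawing runs `N#C[C:8](/[CH:9]=[CH:2]\[CH3:4])=[O:6]>>N#C/[C:8](=[CH:9]/[CH:2]=[CH2:4])[OH:6]`.

B: Which bonds does that drawing change?

A: H4-O6 forms and H4-C4 breaks. Along the chain, C4-C2 rises to a double bond, C2-C9 drops to a single bond, C9-C8 rises to a double bond and C8-O6 drops to a single bond. As drawn, from left to right, this step is a [1,5] sigmatropic shift of hydrogen from a methyl group, cis to the carbonyl group, to the oxygen of an enone or enal, giving a dienol.

B: What would one expect from these structures alone?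

A: The forecaster reasoned that the hydrogen must bridge two distant atoms while the pi system reorganizes. It argued that the cyano group should help somewhat, yet a carbon with little acidity should still make the shift costly. The forecaster expected the dienol to lie above the enone, and it concluded that the near-symmetric cyclic shift should keep the transition state central. The forecaster judged that the weaker H4-C4 should stretch ahead of the forming H4-O6. The forecaster pictured a single transition state with no intermediate, and it concluded that the path should run in one stage.

B: Then let us follow H4 along the path. On what footing do we count?

A: Unless something else is named, an energy here is an electronic energy at B3LYP-D3(BJ)/def2-SVP in the gas phase and a barrier is counted from the minimum at the reactant end of the path. Bond orders are Wiberg bond orders in the IAO basis.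

B: Take H4 between C4 and O6. Where does it stand on the climb?

A: 7% into the stretch of the path in which the bonds change, the electronic energy at B3LYP-D3(BJ)/def2-SVP in the gas phase stands at 10.3 kcal/mol above the minimum at the reactant end of the path; H4-O6 is 1.78 Å long (bond order 0.06), H4-C4 is 1.10 Å long (0.87).

B: Where does the transition state lie?

A: The transition state lies at 41% of the stretch of the path in which the bonds change.

B: How high is it?

A: The climb comes out as a barrier of 30.5 kcal/mol above the minimum at the reactant end of the path, in electronic energy at ωB97M-V/def2-TZVP//B3LYP-D3(BJ)/def2-SVP in the gas phase. The path's own figure is a barrier of 27.6 kcal/mol above the minimum at the reactant end of the path, in electronic energy at B3LYP-D3(BJ)/def2-SVP in the gas phase. The blind forecast of 36.0 kcal/mol for the barrier in electronic energy above the minimum at the reactant end of the path at B3LYP-D3(BJ)/def2-SVP in the gas phase lies 8.4 kcal/mol over the calculated value.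

B: How far have the bonds changed at that saddle point?

A: The blind forecast that the transition state would be central holds: at the transition state the two forming and breaking bonds stand, on average, at 52% of their change in bond order; under 40% counts as early and over 60% as late, so it is central; the per cent of the stretch measures something else, the place on the way.

B: Do H4-C4 and H4-O6 change one after the other?

A: H4-C4 is half changed at 39% of the stretch of the path in which the bonds change, and H4-O6 is half changed at 41% of that stretch. The blind forecast that H4-C4 would change before H4-O6 along the path stays open: the calculation does not settle it.

B: What shape does the path take as a whole?

A: The forecast that the path would run in one stage holds: the path runs in one stage.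

B: What do H4-O6 and H4-C4 show on the far side of the transition state?

A: 92% into the stretch of the path in which the bonds change, the electronic energy at B3LYP-D3(BJ)/def2-SVP in the gas phase stands at 13.3 kcal/mol above the minimum at the reactant end of the path; H4-O6 is 0.98 Å long (bond order 0.77), H4-C4 is 1.88 Å long (0.07). At 92% of that stretch the path is not yet at its end: the energy there lies 5.0 kcal/mol above the minimum at the product end of the path. The calculation gives an 8.3 kcal/mol reaction energy between the minima at the two ends of the path, in electronic energy at B3LYP-D3(BJ)/def2-SVP in the gas phase.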